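The ring of atoms in which the bonds change stands on the right-hand side of `CC(=O)[CH:9]=[N+:7]=[N-:4].CS(=O)(=O)[C:5](C)=[CH2:2]>>CC(=O)[C@@H:9]1[N:7]=[N:4][C@@:5](C)(S(C)(=O)=O)[CH2:2]1`: it has five members, in the order C9, N7, N4, C5, C2. As drawn, from left to right, this step is a 1,3-dipolar cycloaddition of a diazo compound to an alkene. Two molecules stand on the left. The diazo compound is a chain of three atoms, C9, N7 and N4, with a double bond C9-N7, a double bond N7-N4, a formal positive charge on N7 and a formal negative charge on the terminal nitrogen N4. C9 carries one hydrogen and an acetyl group. The alkene has its double bond between C2 and C5: C2 is a methylene end, and C5 bears a methyl group and a methylsulfonyl group. The right-hand side is a single neutral molecule, and N7 and N4 carry no formal charge there. C9-C2 is a new bond, joining the carbon of the diazo compound to the methylene end of the alkene. N4-C5 is the other new bond, joining the terminal nitrogen to the carbon that bears the methylsulfonyl group. C9-N7 drops to a single bond, and C2-C5 drops to a single bond. The acetyl group and the methylsulfonyl group stand on ring carbons with C2 between them. C9 and C5 are stereocentres of the product, each drawn with a defined configuration. Both reaction energies are differences between the separate, relaxed molecules of the two sides, product side less reactant side; a single level serves throughout, B3LYP-D3(BJ)/def2-SVP in the gas phase, for geometries and harmonic frequencies too; the class is one in which two molecules become one. In electronic energy the reaction energy is -32.4 kcal/mol, with zero-point energy -28.2 kcal/mol: this step's correction comes to +4.2 kcal/mol. Zero-point energy is what vibrations hold even at absolute zero; two molecules end as one, so free motion has turned into further vibrations, and the product side holds more zero-point energy. Leaving the class aside and counting all 22,029 computed steps in which two molecules become one, none larger than 28 non-hydrogen atoms, +4.5 kcal/mol is the median correction, and from +3.4 kcal/mol to +5.6 kcal/mol lie four in five; where no class is known, add 4.5 kcal/mol to the electronic reaction energy and keep a margin of 1.1 kcal/mol. That count is mostly of cycloadditions, though, and a whole class of any kind can lie outside its margin. +4.9 kcal/mol is the median correction of 719 counted steps of this one class; four in five of them lie from +4.1 kcal/mol to +5.6 kcal/mol; the step told here stands inside that range. On a further step of the class the estimate of the reaction energy with zero-point energy is its electronic reaction energy plus 4.9 kcal/mol, give or take 0.8 kcal/mol (how far that range reaches from its median); it is the correction's spread that the margin measures: how accurate the reaction energy is at this level is another matter. This step by the coarser rule: -27.9 kcal/mol, against -28.2 kcal/mol from the calculation, a gap of 0.3 kcal/mol, inside that rule's margin of 1.1 kcal/mol. Worked with the class's median, -32.4 kcal/mol plus 4.9 kcal/mol comes to -27.5 kcal/mol, 0.7 kcal/mol from the computed -28.2 kcal/mol, inside the class's margin of 0.8 kcal/mol; of the two the rule by the count of molecules lands nearer.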